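`N#Cc1cccc([N:8]=[N+:5]=[N-:2])c1.CS(=O)(=O)[C:3](C)=[CH2:6]`

Bonds to make: N8-C3 and N2-C6, in the reaction `N#Cc1cccc([N:8]=[N+:5]=[N-:2])c1.CS(=O)(=O)[C:3](C)=[CH2:6]>>CS(=O)(=O)[C@@:3]1(C)[N:8](c2cccc(C#N)c2)[N:5]=[N:2][CH2:6]1`. The step drawn here, read from left to right, is a 1,3-dipolar cycloaddition of an azide to an alkene.

Going through the drawing atom by atom, for my own later use. In the azide `N#Cc1cccc([N:8]=[N+:5]=[N-:2])c1`, N8 is the nitrogen attached to the benzene ring, N5 is the middle nitrogen with the formal plus charge, and N2 is the terminal nitrogen with the formal minus charge. The benzene ring also carries a cyano group, meta to N8. In the alkene `[CH2:6]=[C:3](C)S(C)(=O)=O`, C3 bears a methyl group and a methylsulfonyl group, and C6 is a methylene end. The new bond N8-C3 joins the nitrogen on the benzene ring to the carbon with the two substituents. The new bond N2-C6 joins the terminal nitrogen to the methylene end. C3-C6 drops to a single bond, and N8-N5 drops to a single bond. The cyano group and the methylsulfonyl group stay as drawn.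

The product is `C[C@@:3]1(S(C)(=O)=O)[CH2:6][N:2]=[N:5][N:8]1c1cccc(C#N)c1`, and it holds a five-membered ring. In that ring, N8 is bonded to the benzene ring, N5 and C3. C3 now carries four different substituents, and the drawing gives it a defined configuration. The formal charges of the azide are gone.

Conventions for these notes: unless something else is named, barriers are counted from the complex of the two partners and given in electronic energy, in the gas phase, at B3LYP-D3(BJ)/def2-SVP. Also, by bond order is meant the Wiberg bond order in the IAO basis.

The atoms to watch are N8 with C3 and N2 with C6: at 1% of the stretch of the path in which the bonds change, the electronic energy at B3LYP-D3(BJ)/def2-SVP in the gas phase is 10.8 kcal/mol above the complex of the two partners, with N8-C3 at 2.56 Å (bond order 0.05), N2-C6 at 2.55 Å (0.06).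

Where does the transition state lie? The transition state is reached at 46% of the stretch of the path in which the bonds change.

How high is the saddle point? The calculation finds a 22.0 kcal/mol barrier in electronic energy above the complex of the two partners at B3LYP-D3(BJ)/def2-SVP in the gas phase. The same structure carries a 26.0 kcal/mol barrier in electronic energy above the complex of the two partners at ωB97M-V/def2-TZVP//B3LYP-D3(BJ)/def2-SVP in the gas phase.

How far have the bond changes come at the saddle point? Judged by how far the bond changes have come at the transition state, 39% on average (under 40% early, over 60% late), the transition state is early; the per cent of the stretch says where it lies on the way, which is another measure. The path has a single stage.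

And on the other side of the saddle point, where do N8-C3 and N2-C6 stand? At 77% of the stretch of the path in which the bonds change, the electronic energy at B3LYP-D3(BJ)/def2-SVP in the gas phase is 9.7 kcal/mol above the complex of the two partners, with N8-C3 at 1.88 Å (bond order 0.66), N2-C6 at 1.59 Å (0.88).

At 77% of that stretch the path is not yet at its end: the energy there lies 23.5 kcal/mol above the minimum at the product end of the path. The step as a whole comes out with a reaction energy of -13.8 kcal/mol in electronic energy between the minima at the two ends of the path at B3LYP-D3(BJ)/def2-SVP in the gas phase.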